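`C[CH:8]=[C:7]=O.CC(C)(C)[CH:9]=[O:2]`

Every member of this series joins the same aldehyde, `CC(C)(C)[CH:9]=[O:2]`, to a ketene that carries one varied group on its terminal carbon. In the aldehyde, C9 bears a hydrogen, a tert-butyl group and the oxygen O2. In the ketene, C7 is the central carbon, double-bonded to C8 and to its own oxygen, while C8 bears a hydrogen and the varied group. The ketene partners are `C[CH:8]=[C:7]=O` for the methyl member, `O=C=CF` for the fluoro member, `O=C=CCl` for the chloro member and `O=C=CBr` for the bromo member.

Which bonds change? Two bonds form: C8-C9 and C7-O2. C8-C7 drops to a single bond, and C9-O2 drops to a single bond as well. The product of the methyl member, `C[C@H]1C(=O)O[C@@H]1C(C)(C)C`, holds a four-membered ring of three carbons and one oxygen, and the other three products hold the same ring.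

How do the members differ as drawn? The varied group sits directly on C8, a reacting atom, and two bonds from C7. Three members carry a halogen atom there, and one carries a carbon group. The tert-butyl group on C9 is common to all four.

What might the group on C8 do to the barrier? The forecaster reasoned that the approach of O2 to C7 would be the decisive event. It reasoned that C8 would take on negative character in the transition state. The forecaster expected the barrier to depend on two things: how far the group would make C7 electron-poor and how well it would tolerate negative charge on C8. A methyl group should push electron density into the ketene and should make C7 less electrophilic. Its donation would also land where negative charge would gather. All three halogens should withdraw electrons through the bonds and activate C7. Fluorine was thought to be the strongest withdrawer of the three. The forecaster argued that its strong pi-donation would partly undo the activation. The forecaster argued too that its tight lone pairs would repel a negative centre next to them. Chlorine and bromine should donate far less and should spread the charge over a larger atom. The forecaster judged that bromine would do this slightly better than chlorine. The forecaster expected that the barrier would rise from the bromo member through the chloro and fluoro members to the methyl member.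

How high are the four barriers? What follows is electronic energy at ωB97M-V/def2-TZVP on geometries from B3LYP-D3(BJ)/def2-SVP in the gas phase wherever nothing else is named, with each barrier counted from the separated molecules. The blind forecast that the barriers would rise in the order the bromo member, the chloro member, the fluoro member and the methyl member does not hold: in rising order of the barrier in electronic energy above the separated molecules at ωB97M-V/def2-TZVP//B3LYP-D3(BJ)/def2-SVP in the gas phase: the fluoro member, 11.0 kcal/mol; the chloro member, 15.9 kcal/mol; the bromo member, 17.3 kcal/mol; the methyl member, 22.3 kcal/mol. Across the four, the calculation finds a range of 11.3 kcal/mol between the lowest and the highest value of the barrier in electronic energy above the separated molecules at ωB97M-V/def2-TZVP//B3LYP-D3(BJ)/def2-SVP in the gas phase in the series.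

Where does each member stand at its transition state? By bond order is meant the Wiberg bond order in the IAO basis, by charge the IAO charge, at B3LYP-D3(BJ)/def2-SVP. Two distances describe the new bonds there. In the optimised structures, in rising order of the length of C8-C9 at the transition state: the bromo member, 2.39 Å, and the methyl member, 2.41 Å, and the chloro member, 2.42 Å, about the same; the fluoro member, 2.46 Å. In the computed geometries, in rising order of the length of C7-O2 at the transition state: the bromo member, 1.69 Å, and the chloro member, 1.69 Å, and the methyl member, 1.69 Å, about the same; the fluoro member, 1.75 Å. Along the path, the transition state of the methyl member is central. For the three halogens, the transition state of the fluoro member is early, the transition state of the chloro member is early, and the transition state of the bromo member is early.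

The charges at that same point come next, atom by atom. In rising order of the charge on C7 at the transition state: the fluoro member, 0.41 e; the chloro member, 0.44 e, and the methyl member, 0.44 e, and the bromo member, 0.45 e, about the same. On the aldehyde carbon, the calculation gives 0.22 e on C9 at the transition state of the methyl member and 0.23 e on C9 at the transition state of the fluoro member. On the aldehyde oxygen, it gives -0.35 e on O2 at the transition state of the methyl member and -0.34 e on O2 at the transition state of the bromo member. Then comes C8, the atom that bears the varied group. In rising order of the charge on C8 at the transition state: the bromo member, -0.40 e; the chloro member, -0.35 e; the methyl member, -0.30 e; the fluoro member, -0.05 e. Does the charge on C8 at the transition state go along with the barrier? Among the four members, in four of the six pairs that differ in both, the lower barrier in electronic energy above the separated molecules at ωB97M-V/def2-TZVP//B3LYP-D3(BJ)/def2-SVP in the gas phase goes with the less negative charge on C8 at the transition state, in the other two with the more negative: the two do not go one way together.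

Now the reaction energies. As computed, in rising order of the reaction energy in electronic energy between the separate, relaxed molecules of the two sides at ωB97M-V/def2-TZVP//B3LYP-D3(BJ)/def2-SVP in the gas phase: the fluoro member, -45.4 kcal/mol; the chloro member, -38.7 kcal/mol; the bromo member, -37.3 kcal/mol; the methyl member, -35.0 kcal/mol. Does the reaction energy go along with the barrier here? Among the four members, the reaction energy between the separate, relaxed molecules of the two sides rises with the barrier in electronic energy above the separated molecules at ωB97M-V/def2-TZVP//B3LYP-D3(BJ)/def2-SVP in the gas phase.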